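`CC(C)(c1cccc(Cl)c1)[C:9]#[CH:1].C[S:5][OH:3]>>CC(C)(c1cccc(Cl)c1)/[CH:9]=[CH:1]/[S@:5](C)=[O:3]`

`CC(C)C(C)(C)[C:9]#[CH:1].C[S:5][OH:3]>>CC(C)C(C)(C)/[CH:9]=[CH:1]/[S@@:5](C)=[O:3]`

The two reactions shown share their class: either one, taken from left to right as drawn, is a syn addition of a sulfenic acid to an alkyne over five centres, giving the vinyl sulfoxide.

One group separates the two reactions: the 3-chlorophenyl member carries a 3-chlorophenyl group at the position where the isopropyl member carries an isopropyl group. In each member the left-hand side holds two molecules. One is a terminal alkyne, with the triple bond between C1, which bears a hydrogen, and C9, which is bonded to a quaternary carbon; that carbon also bears two methyl groups and the changed group. The other is the sulfenic acid, in which the sulfur S5 bears a methyl group and is bonded to O3, and O3 bears the hydrogen H3. The right-hand side holds one molecule, the vinyl sulfoxide. It has two bonds that the left-hand side lacks: C9-H3, which places H3 on the internal alkyne carbon, and C1-S5, which ties the sulfur to the terminal carbon. O3-H3 is gone. C9-C1, drawn triple on the left-hand side, is drawn double on the right-hand side, with S5 and the quaternary carbon trans across it. The sulfur-oxygen bond, drawn single on the left-hand side, is drawn double on the right-hand side. The changed group stands on the quaternary carbon on both sides of each reaction: it is on none of the atoms whose bonds change and next to none of them, with that one carbon lying between it and C9.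

The four reaction energies are computed at B3LYP-D3(BJ)/def2-SVP for the gas phase; a reaction energy is, for both members, the difference between the separate, relaxed molecules of the two sides, left-hand side subtracted from right-hand side; lower means further towards the negative; at 1.0 kcal/mol or less apart, two reaction energies are too close to call; the same structures, optimised at B3LYP-D3(BJ)/def2-SVP, are used for both kinds of energy, and the harmonic frequencies come from that level; each free energy is that of ideal gases at 1 atm and 298.15 K; both reactions join two molecules into one; the entropy lost with the free motion of two molecules enters only the free energy, with a plus sign.

The 3-chlorophenyl member has a reaction energy of -26.5 kcal/mol in electronic energy, the isopropyl member one of -25.3 kcal/mol: the 3-chlorophenyl member is lower in reaction energy by 1.2 kcal/mol.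

For the reaction energy in free energy the calculation returns -11.0 kcal/mol for the 3-chlorophenyl member and -10.3 kcal/mol for the isopropyl member: a difference of 0.7 kcal/mol, too close to call.

Run the isopropyl member's reaction forwards and the 3-chlorophenyl member's backwards, on paper: the energy of that exchange is the isopropyl member's reaction energy less the 3-chlorophenyl member's.

On going from electronic energy to free energy the reaction energy of the 3-chlorophenyl member shifts by +15.5 kcal/mol, the one of the isopropyl member by +15.0 kcal/mol: the difference goes from +1.2 kcal/mol to +0.7 kcal/mol, a change of 0.5 kcal/mol.

For this class the count runs over 217 pairs, which draw on 172 reactions: by size, reaction energies shift by 14.9 kcal/mol in the median and differences change by 0.4 kcal/mol; eight in ten differences change by no more than 0.8 kcal/mol; 144 pairs can be ranked in electronic energy, and in free energy the ranking is unchanged in 135, reversed in none and lost, as too close, in 9; this pair is part of that count.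

On a further pair from this class, take the difference as it stands in electronic energy and use that value in free energy: eight pairs out of ten stay within 0.8 kcal/mol; the ranking is kept in 135 of 144 ranked pairs; single reaction energies are shifted at least twice as much, 14.9 kcal/mol against 0.4 kcal/mol in the median; whether the harmonic treatment is right in itself, these counts do not say.

This pair: a change of 0.5 kcal/mol in the difference, within the 0.8 kcal/mol that covers eight pairs in ten; the 3-chlorophenyl member lies lower in electronic energy, while in free energy no lower member can be named.

How often such an estimate holds was counted on some computed cases of the class; for further cases it may hold less often.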